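Notes to self, so I can come back to this one cold. The step as drawn: `C/[CH:2]=[CH:8]/[CH:6]=[CH:9]/C#N.CCOC(=O)[C:4]#[CH:7]>>CCOC(=O)[C:4]1=[CH:7][C@@H:2](C)[CH:8]=[CH:6][C@H:9]1C#N`. Reading the structures first: the open chain carries a methyl group on C2 and a cyano group on C9, so both ends of its C2 to C9 stretch bear a substituent. C8 and C6, the inner carbons, carry only hydrogen. In the alkyne, C4 bears the ethyl ester group and C7 bears hydrogen. Two bonds form, C2-C7 and C9-C4, and as drawn they close a six-membered ring. The ester stays on C4 and the cyano group stays on C9, so these two groups end up on neighbouring ring atoms, with the methyl group on C2 across the new bond to C7.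

The rest of the bookkeeping comes straight from the drawing. C8-C6 rises to a double bond. C2-C8 drops to a single bond, and so does C6-C9. C7-C4 is drawn triple on the left and double on the right.

As drawn, from left to right, this step is a Diels-Alder reaction with an alkyne as the dienophile. Turning an acyl group about its bond to the alkyne carbon can give more than one saddle point, and only one of them is given here, so its barrier is not shown to be the lowest; in a check of twelve reactions of ester and ketone alkynes (b3lyp-d3bj with def2-svp, three starts each, one group turned) two or three were found, the next about as high as the lowest on ten.

At the saddle point the reacting atoms form a ring of six atoms. That saddle point and the minima on both sides were optimised at B3LYP-D3(BJ)/def2-SVP, and every other level in these notes is a single point on those geometries. Two things are open. How high is this barrier, and how far does its number differ from one level to the next? And what energy separates the two sides of the step?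

The setting, unless another is named: electronic energy, B3LYP-D3(BJ)/def2-SVP, the gas phase, with a barrier measured from the separated molecules.

Shifts come first, taken from the geometry's own level. Keep the functional name and change the basis set: set against B3LYP-D3(BJ)/def2-SVP, B3LYP-D3(BJ)/def2-TZVP//B3LYP-D3(BJ)/def2-SVP raises the barrier, counted from the separated molecules, by 3.2 kcal/mol; both barriers are in electronic energy in the gas phase. Next comes the pair that shares another functional name, one basis set after the other. With the first of the pair, set against B3LYP-D3(BJ)/def2-SVP, M06-2X/6-31G(d)//B3LYP-D3(BJ)/def2-SVP raises the barrier, counted from the separated molecules, by 2.9 kcal/mol; both barriers are in electronic energy in the gas phase. With the second, set against B3LYP-D3(BJ)/def2-SVP, M06-2X/def2-TZVP//B3LYP-D3(BJ)/def2-SVP raises the barrier, counted from the separated molecules, by 5.8 kcal/mol; both barriers are in electronic energy in the gas phase. One level remains, and for it, set against B3LYP-D3(BJ)/def2-SVP, ωB97X-D/def2-SVP//B3LYP-D3(BJ)/def2-SVP raises the barrier, counted from the separated molecules, by 4.5 kcal/mol; both barriers are in electronic energy in the gas phase.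

Now the barriers themselves, in that same order of levels. Level after level on the same structures (the saddle point and the minima on both sides, from B3LYP-D3(BJ)/def2-SVP), the barrier in electronic energy above the separated molecules in the gas phase reads 12.6 kcal/mol at B3LYP-D3(BJ)/def2-SVP, 15.8 kcal/mol at B3LYP-D3(BJ)/def2-TZVP, 15.5 kcal/mol at M06-2X/6-31G(d), 18.4 kcal/mol at M06-2X/def2-TZVP and 17.1 kcal/mol at ωB97X-D/def2-SVP.

The second question concerns the two ends of the path, with the levels in the same order again. The geometry's own level has a reaction energy that comes to -64.3 kcal/mol in electronic energy between the separate, relaxed molecules of the two sides at B3LYP-D3(BJ)/def2-SVP in the gas phase. Next stands a reaction energy that comes to -55.8 kcal/mol in electronic energy between the separate, relaxed molecules of the two sides at B3LYP-D3(BJ)/def2-TZVP//B3LYP-D3(BJ)/def2-SVP in the gas phase. Then come a reaction energy that comes to -67.6 kcal/mol in electronic energy between the separate, relaxed molecules of the two sides at M06-2X/6-31G(d)//B3LYP-D3(BJ)/def2-SVP in the gas phase and a reaction energy that comes to -60.7 kcal/mol in electronic energy between the separate, relaxed molecules of the two sides at M06-2X/def2-TZVP//B3LYP-D3(BJ)/def2-SVP in the gas phase. The list closes with a reaction energy that comes to -71.3 kcal/mol in electronic energy between the separate, relaxed molecules of the two sides at ωB97X-D/def2-SVP//B3LYP-D3(BJ)/def2-SVP in the gas phase.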